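`O=[C:7]1[CH:8]=[C:6](c2ccccc2)[C@@H:1]1Cl>>O=[C:7]=[CH:8]/[C:6](c1ccccc1)=[CH:1]\Cl`

`O=[C:7]1[CH:8]=[C:6](c2ccccc2)[C@@H:1]1C(F)(F)F>>O=[C:7]=[CH:8]/[C:6](c1ccccc1)=[CH:1]\C(F)(F)F`

One class holds both reactions shown: taken from left to right as drawn, either one is an electrocyclic ring opening of a cyclobutenone to a vinylketene.

One group is swapped between the two reactions: a chlorine atom on C1 in the chloro member, a trifluoromethyl group on C1 in the trifluoromethyl member. The left-hand side of each reaction is one molecule built on a four-membered carbon ring. Reading round that ring: C7 carries the carbonyl oxygen, C8 is joined to C6 by the ring's double bond, C6 bears the phenyl ring, and C1 bears one hydrogen and the swapped group and closes the ring back to C7. The right-hand side of each is one open-chain molecule, a vinylketene, with the oxygen on C7 at one end of the chain and the swapped group on C1 at the other. For both members, the bond changes read the same. C7-C1 breaks, and that opens the four-membered ring. C7-C8 rises to a double bond. C6-C1 rises to a double bond too. C8-C6 drops to a single bond. In both members the swapped group stands directly on C1, an atom whose bonds change: on the left-hand side C1 is the ring carbon bonded to C7, and on the right-hand side it is the chain-end carbon of the C6-C1 double bond.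

The structures of reactants and products were optimised once, at B3LYP-D3(BJ)/def2-SVP, and both levels use them; either member's reaction energy is a difference between the reactant and the product, each at its lowest located minimum: right-hand side less left-hand side; the four reaction energies are electronic energies, computed for the gas phase; which member has the lower, that is the more negative, reaction energy is said only for differences above 1.0 kcal/mol. The chloro member's reaction energy at B3LYP-D3(BJ)/def2-SVP amounts to -0.4 kcal/mol, the trifluoromethyl member's to 0.9 kcal/mol; the difference comes to 1.3 kcal/mol, and the lower value belongs to the chloro member. Taken at B3LYP-D3(BJ)/def2-TZVP, the reaction energy is -1.7 kcal/mol in the chloro member's case and -2.6 kcal/mol in the trifluoromethyl member's: too close to call, the difference being 0.9 kcal/mol. Subtracting the chloro member's reaction energy from the trifluoromethyl member's gives the energy of a formal exchange: the trifluoromethyl member's reaction forwards, the chloro member's backwards. Putting B3LYP-D3(BJ)/def2-TZVP in place of B3LYP-D3(BJ)/def2-SVP shifts the chloro member's reaction energy by -1.3 kcal/mol and the trifluoromethyl member's by -3.5 kcal/mol; with its sign, the difference is +1.3 kcal/mol before and -0.9 kcal/mol after the change, 2.2 kcal/mol apart. In this class, where 350 pairs of 307 reactions are counted, signs aside, the median is 1.9 kcal/mol for a reaction energy's shift and 0.7 kcal/mol for a difference's change, and 1.4 kcal/mol bounds the change in eight pairs out of ten; a lower member can be named at B3LYP-D3(BJ)/def2-SVP in 259 pairs: at B3LYP-D3(BJ)/def2-TZVP the same member is lower in 220, the other in none, and the call is too close in 39; this pair is part of that count. For one more pair from the class, take the difference at B3LYP-D3(BJ)/def2-TZVP to be its value at B3LYP-D3(BJ)/def2-SVP: within 1.4 kcal/mol of that value eight times out of ten; the ranking is kept in 220 of 259 ranked pairs; for a single reaction energy the median shift is 1.9 kcal/mol, two times the difference's 0.7 kcal/mol or more; the counts compare one setting with the other and give no verdict on either level. For this pair the rule is off by 2.2 kcal/mol, a miss outside the 1.4 kcal/mol that covers eight pairs in ten; the chloro member lies lower at B3LYP-D3(BJ)/def2-SVP, while at B3LYP-D3(BJ)/def2-TZVP no lower member can be named.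

How often such an estimate holds was counted on some computed cases of the class; for further cases it may hold less often.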